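Let us put the step on the board and read it slowly: `O=[C:3]=[C:1](Cl)Cl.FC(F)(F)[C:6]#[C:9]C1CCC1>>O=[C:3]1[C:1](Cl)(Cl)[C:6](C(F)(F)F)=[C:9]1C1CCC1`. On the left, C1 carries two chlorine atoms and is double-bonded to C3, and C3 in turn is double-bonded to oxygen. In the other molecule, C6 and C9 share a triple bond; C6 carries the trifluoromethyl group and C9 carries the cyclobutyl group. On the right, C1-C6 forms and C3-C9 forms. C1-C3 drops to a single bond, and the link between C6 and C9 is drawn as a double bond. The product therefore holds a new four-membered ring with a carbonyl group and a pair of chlorine atoms on neighbouring ring carbons.

As drawn, from left to right, this step is a [2+2] cycloaddition of a ketene with an alkyne to a cyclobutenone.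

How high is the saddle point on this route? And when colleagues quote "the barrier", what happens to that number as we change the kind of energy we write down?

One convention goes on the board now: unless something else is named, barriers are counted from the separated molecules and given in electronic energy, in the gas phase, at ωB97M-V/def2-TZVP//B3LYP-D3(BJ)/def2-SVP. The calculation finds a barrier of 22.5 kcal/mol at ωB97M-V/def2-TZVP//B3LYP-D3(BJ)/def2-SVP in the gas phase, in electronic energy, above the separated molecules.

Zero-point energy is our next term, and with it the saddle point stands at a barrier of 22.5 kcal/mol at ωB97M-V/def2-TZVP//B3LYP-D3(BJ)/def2-SVP in the gas phase, in electronic energy with zero-point energy, above the separated molecules. Then comes enthalpy, which gives a barrier of 22.3 kcal/mol at ωB97M-V/def2-TZVP//B3LYP-D3(BJ)/def2-SVP in the gas phase, in enthalpy, above the separated molecules. We can check both of these steps on the geometry level too. There, at B3LYP-D3(BJ)/def2-SVP in the gas phase, electronic energy with zero-point energy in place of electronic energy moves the barrier, counted from the separated molecules, by 0.0 kcal/mol: the two values count as about the same. Likewise, at B3LYP-D3(BJ)/def2-SVP in the gas phase, enthalpy in place of electronic energy moves the barrier, counted from the separated molecules, by 0.2 kcal/mol: the two values count as about the same.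

Now we turn to free energy, where the harmonic treatment gives a barrier of 35.3 kcal/mol at ωB97M-V/def2-TZVP//B3LYP-D3(BJ)/def2-SVP in the gas phase, in free energy (harmonic, 1 atm), above the separated molecules. At B3LYP-D3(BJ)/def2-SVP in the gas phase, free energy (harmonic, 1 atm) in place of electronic energy raises the barrier, counted from the separated molecules, by 12.8 kcal/mol.

The low modes deserve a word of their own. In the treatment after Grimme, each vibration's entropy lies between that of a harmonic oscillator and that of a free rotor, the softer vibrations sitting closer to the rotor, while zero-point energy and enthalpy stay harmonic. This treatment gives a barrier of 36.4 kcal/mol at ωB97M-V/def2-TZVP//B3LYP-D3(BJ)/def2-SVP in the gas phase, in free energy (low modes after Grimme, 1 atm), above the separated molecules.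

The standard state is the last choice on our list. With the harmonic treatment we write a barrier of 33.4 kcal/mol at ωB97M-V/def2-TZVP//B3LYP-D3(BJ)/def2-SVP in the gas phase, in free energy (harmonic, 1 M), above the separated molecules. With the low modes after Grimme we write a barrier of 34.5 kcal/mol at ωB97M-V/def2-TZVP//B3LYP-D3(BJ)/def2-SVP in the gas phase, in free energy (low modes after Grimme, 1 M), above the separated molecules.

And where does the step lead?

The step has a reaction energy of -50.8 kcal/mol at ωB97M-V/def2-TZVP//B3LYP-D3(BJ)/def2-SVP in the gas phase, in electronic energy, between the minima at the two ends of the path.

The path shows a reaction energy of -49.9 kcal/mol at B3LYP-D3(BJ)/def2-SVP in the gas phase, in electronic energy, between the minima at the two ends of the path.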